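Which groups sit on the reacting atoms? In the reaction as drawn, `CO[c:6]1o[cH:1][cH:8][cH:7]1.N#C[C:2]#[C:4]C#N>>CO[C@:6]12O[C@H:1]([CH:8]=[CH:7]1)[C:4](C#N)=[C:2]2C#N`, the furan ring carries a methoxy group on C6 and a hydrogen on C1, and each end of the alkyne, C2 and C4, carries a cyano group.

As drawn, from left to right, this step is a Diels-Alder reaction with an alkyne as the dienophile.

What is each molecule? The diene is a furan, a five-membered ring of four carbons and one oxygen. The oxygen is bonded to C6 and C1, and C7 and C8 each bear a hydrogen. The alkyne is a chain of four carbons with a nitrogen at each end, and C2-C4 is its triple bond.

Which bonds are new on the product side, and which are gone? C6-C2 forms, and C1-C4 forms. No pair of atoms bonded on the left is parted on the right. C6-C7 drops to a single bond, as does C8-C1. C7-C8 rises to a double bond. C2-C4 drops to a double bond.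

What is the product? It is a six-membered carbon ring with the oxygen as a bridge across it. Its two bridgehead atoms are C6 and C1, and each is bonded to four neighbours.

The comparison is of electronic energies in the gas phase; by reaction energy is meant the difference between the separate, relaxed molecules of the two sides; only the level of the energy changes: the geometries are those of B3LYP-D3(BJ)/def2-SVP.

The reaction energy of this step is -10.0 kcal/mol at B3LYP/def2-SVP, -18.6 kcal/mol at B3LYP-D3(BJ)/def2-SVP: a shift of -8.6 kcal/mol.

Over 121 counted steps of this class, the same change of level shifts the reaction energy by -8.6 kcal/mol in the median, by -10.8 kcal/mol to -6.9 kcal/mol in eight of ten; among those counted, this step lies inside that span.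

With a further step of this class in hand, the class's rule gives its reaction energy at B3LYP-D3(BJ)/def2-SVP as the one at B3LYP/def2-SVP less 8.6 kcal/mol; the margin is 2.2 kcal/mol (how far the span above reaches from its median); that margin is on the change of level alone.

Worked on this step, -10.0 kcal/mol less 8.6 kcal/mol makes -18.6 kcal/mol: the value at B3LYP-D3(BJ)/def2-SVP, to the tenth.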